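`N#C[C:9]([CH:7]=[CH2:8])=[CH2:2].C[C:1](c1ccccc1)=[S:5]>>C[C@:1]1(c2ccccc2)[CH2:2][C:9](C#N)=[CH:7][CH2:8][S:5]1`

`O=C[C:9]([CH:7]=[CH2:8])=[CH2:2].C[C:1](c1ccccc1)=[S:5]>>C[C@:1]1(c2ccccc2)[CH2:2][C:9](C=O)=[CH:7][CH2:8][S:5]1`

The two reactions shown share their class: either one, taken from left to right as drawn, is a hetero-Diels-Alder reaction of a diene with a thiocarbonyl compound.

The two structures differ at one place: C9 bears a cyano group in the cyano member and a formyl group in the formyl member. On the left-hand side of each reaction stand two molecules. One is the open-chain diene, with C2 doubly bonded to C9, C9 singly bonded to C7 and C7 doubly bonded to C8. The other is the thiocarbonyl compound, in which C1 carries a methyl group and a phenyl group and is doubly bonded to S5. On the right-hand side of each reaction stands one molecule, a six-membered ring that runs through C1, C2, C9, C7, C8 and S5 and closes back on C1. The right-hand side has two bonds that the left-hand side lacks: C2-C1 forms, and C8-S5 forms. No connection between two atoms is gone; what is gone are double bonds. C2-C9 drops to a single bond. C7-C8 drops to a single bond. C1-S5 drops to a single bond. C9-C7 rises to a double bond. The changed group sits on C9 on both sides. On the left-hand side C9 is an inner carbon of the diene, itself an atom whose bonds change. On the right-hand side C9 is a ring atom directly bonded to C2, which carries the new bond to C1, and C7 stands between C9 and C8, the ring atom of the other new bond.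

The reaction energies compared come from the single level B3LYP-D3(BJ)/def2-SVP, for the gas phase; the structures of reactants and products were optimised once, at B3LYP-D3(BJ)/def2-SVP, and their harmonic frequencies come from that level too; reaction energies are ranked with their signs, the more negative being the lower, and not ranked at 1.0 kcal/mol or less apart; right-hand side less left-hand side, taken between the separate, relaxed molecules of the two sides: that is either member's reaction energy; a molecule's zero-point-corrected energy takes in, beside the electronic energy, the energy that its harmonic vibrations keep at absolute zero.

The cyano member's reaction energy in electronic energy amounts to -37.0 kcal/mol, the formyl member's to -39.8 kcal/mol: the formyl member is lower in reaction energy by 2.8 kcal/mol.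

Taken in the zero-point-corrected energy, the reaction energy is -33.2 kcal/mol in the cyano member's case and -36.0 kcal/mol in the formyl member's: the formyl member is lower in reaction energy by 2.8 kcal/mol.

The formyl member's reaction energy less the cyano member's equals the energy of an exchange on paper, in which the formyl member's reaction runs forwards and the cyano member's backwards.

On going from electronic energy to the zero-point-corrected energy the reaction energy of the cyano member shifts by +3.8 kcal/mol, the one of the formyl member by +3.8 kcal/mol: the difference stays at -2.8 kcal/mol, the same to the tenth.

The count for this class covers 32 pairs built from 54 reactions: by size, reaction energies shift by 3.8 kcal/mol in the median and differences change by 0.2 kcal/mol; eight in ten differences change by no more than 0.4 kcal/mol; for the 26 pairs that can be ranked in electronic energy, the ranking in the zero-point-corrected energy is the same in 26, reversed in none and too close to call in none; this pair is one of the pairs counted for the class.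

Given a further pair from this class, take the difference as it stands in electronic energy and use that value in the zero-point-corrected energy: eight pairs out of ten stay within 0.4 kcal/mol; the ranking is kept in 26 of 26 ranked pairs; single reaction energies are shifted at least twice as much, 3.8 kcal/mol against 0.2 kcal/mol in the median; agreement between the two settings is counted; the accuracy of the harmonic treatment is a separate matter.

The rule holds exactly here: the difference is the same to the tenth at both settings; and the formyl member keeps the lower reaction energy from electronic energy to the zero-point-corrected energy.

How often such an estimate holds was counted on some computed cases of the class; for further cases it may hold less often.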